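`C[Si](C)(C)C[C@@:5]1(C)[CH2:4][CH:8]=[N:1]1>>C[Si](C)(C)C/[C:5](C)=[N:1]/[CH:8]=[CH2:4]`

`CC(=O)O[C@:5]1(C)[CH2:4][CH:8]=[N:1]1>>CC(=O)O/[C:5](C)=[N:1]/[CH:8]=[CH2:4]`

As drawn, from left to right, either reaction is a four-electron ring opening of a 1-azetine.

The single change between the two structures is one group on C5: the (trimethylsilyl)methyl member carries a (trimethylsilyl)methyl group there, bound through its methylene carbon, and the acetoxy member carries an acetoxy group, bound through its singly bonded oxygen. Every other atom of the two reactants is the same. Each reactant is a four-membered ring of N1, C5, C4 and C8. C8 bears one hydrogen and is doubly bonded to N1; C4 is a ring methylene between C8 and C5; C5 is bonded to N1, C4, a methyl group and the varied group. In both reactions C4-C5 breaks, and no new bond forms between atoms that were apart. C8-N1 drops to a single bond. C4-C8 rises to a double bond, and N1-C5 rises to a double bond. The changed group therefore sits directly on an atom that loses a bond, and neither its silicon nor its carbonyl carbon is among the reacting atoms. Each product is an open chain of C4, C8, N1 and C5, with a terminal methylene at C4 and with the methyl group and the varied group on C5 at the other end.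

No lower barrier is named where the two lie within 1.0 kcal/mol; both members' barriers are counted from the reactant at its lowest located minimum; the energies at both levels rest on the geometries optimised at B3LYP-D3(BJ)/def2-SVP; the numbers compared are electronic energies in the gas phase. The barriers at B3LYP/def2-SVP are 30.1 kcal/mol for the (trimethylsilyl)methyl member and 28.8 kcal/mol for the acetoxy member: the two lie 1.3 kcal/mol apart, and the acetoxy member has the lower barrier. At B3LYP-D3(BJ)/def2-SVP one finds a barrier of 30.1 kcal/mol for the (trimethylsilyl)methyl member and of 28.8 kcal/mol for the acetoxy member: the acetoxy member has the lower barrier, by 1.3 kcal/mol. Between B3LYP/def2-SVP and B3LYP-D3(BJ)/def2-SVP the two barriers move by 0.0 kcal/mol (the (trimethylsilyl)methyl member) and 0.0 kcal/mol (the acetoxy member): taken as the acetoxy member's barrier less the (trimethylsilyl)methyl member's, the gap is -1.3 kcal/mol before the change and after, the same to the tenth. For the 399 pairs counted in this class, which 336 reactions make up, the same change of level moves a barrier by 0.3 kcal/mol in the median and a pair's gap by 0.2 kcal/mol, sizes without sign; eight of ten gaps move by 0.8 kcal/mol or less; the order that is called at B3LYP/def2-SVP, in 266 pairs, stands at B3LYP-D3(BJ)/def2-SVP in 254, is turned round in none and is too close to call in 12; the count takes in this pair too. If a further pair of this class is in question, carry the gap over from B3LYP/def2-SVP to B3LYP-D3(BJ)/def2-SVP unchanged and allow 0.8 kcal/mol, which covers eight cases of ten; a single barrier moves further, though by less than twice as much: 0.3 kcal/mol in the median against 0.2 kcal/mol; how true either level is lies outside these numbers. This pair's own move of the gap, 0.0 kcal/mol, lies within the 0.8 kcal/mol that covers eight cases of ten; the order of the two holds, with the acetoxy member the lower at B3LYP/def2-SVP as at B3LYP-D3(BJ)/def2-SVP.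

How often such an estimate holds was counted on some computed cases of the class; for further cases it may hold less often.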